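`C[C:9]#[N+:5][CH2-:4].C/[CH:6]=[N:8]/C`

Methyl groups sit on three of the reacting atoms, C9, C6 and N8, in the reaction as drawn: `C[C:9]#[N+:5][CH2-:4].C/[CH:6]=[N:8]/C>>C[C:9]1=[N:5][CH2:4][N:8](C)[C@H:6]1C`. The step drawn here, read from left to right, is a 1,3-dipolar cycloaddition of a nitrile ylide to an imine. The nitrile ylide `[CH2-:4][N+:5]#[C:9]C` has a triple bond between C9 and N5, with the formal positive charge on N5, and its other end, C4, is a methylene carbon with the formal negative charge. The imine `C/[CH:6]=[N:8]/C` has a double bond between C6 and N8, and C6 also bears one hydrogen. Two bonds form: C9-C6 joins the carbon of the triple bond to the imine carbon, and C4-N8 joins the methylene end to the imine nitrogen. C6-N8 drops to a single bond. The product `C[C:9]1=[N:5][CH2:4][N:8](C)[C@H:6]1C` holds a new five-membered ring with a double bond between C9 and N5 and no formal charges, and C6 is a stereocentre. Electronic energies in the gas phase, barriers from the separated molecules; both levels on geometries from B3LYP-D3(BJ)/def2-SVP. From B3LYP-D3(BJ)/def2-SVP to B3LYP-D3(BJ)/def2-TZVP this step's barrier goes from 4.7 kcal/mol to 6.5 kcal/mol: by +1.8 kcal/mol. Over 31 steps of the class, computed alike, that change has a median of +1.8 kcal/mol; its middle eight tenths run from +1.3 kcal/mol to +2.7 kcal/mol: this step lies inside that span. The class's median added to the barrier at B3LYP-D3(BJ)/def2-SVP estimates the barrier at B3LYP-D3(BJ)/def2-TZVP for a next step computed alike, 0.9 kcal/mol being the allowance: the sum lay that near in eight of ten or more of the steps counted. By themselves this step's two barriers differ by 1.8 kcal/mol; after the median is added the sum, 6.5 kcal/mol, stands 0.0 kcal/mol away, within the allowance. This step belongs to the 31 steps counted.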